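The bonds to be made and broken are all in this line: `C[C:6]1=[C:8](OC(F)(F)F)[C@H:3]2CC[C@@H:4]1[C:2]2=[O:1]>>C[C:6]1=[CH:4]CC[CH:3]=[C:8]1OC(F)(F)F.[C-:2]#[O+:1]`. Start with the breaking. C3-C2 breaks and C4-C2 breaks, and those are the only two bonds that go. Nothing is made in the strict sense: no new bond joins two atoms that were apart in `C[C:6]1=[C:8](OC(F)(F)F)[C@H:3]2CC[C@@H:4]1[C:2]2=[O:1]`. What gets made is extra bond order between neighbours. C3-C8 rises to a double bond, C6-C4 rises to a double bond and C2-O1 rises to a triple bond, while C8-C6 drops to a single bond.

Now the starting material. C2 is a ketone carbon with O1 on it, and it is the one-carbon bridge between the bridgehead carbons C3 and C4. Each bridgehead carries one hydrogen. One way round, the ring runs from C3 through C8 and C6 to C4. The other way, it runs from C3 through two methylene carbons to C4. That makes a six-membered ring, bridged by C2. C8 bears the trifluoromethoxy group, C6 bears the methyl group, and the two share the ring's one double bond. Count the ring that C2 closes through that double bond: C2, C3, C8, C6 and C4, five atoms.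

Then the right-hand side. The six-membered ring survives with the same six atoms in `C[C:6]1=[CH:4]CC[CH:3]=[C:8]1OC(F)(F)F`. Its double bonds stand at C3-C8 and C6-C4, linked through C8-C6 as a conjugated diene, with the methyl group still on C6 and the trifluoromethoxy group still on C8. C2 and O1 leave as carbon monoxide, `[C-:2]#[O+:1]`. Every bond that changes touches the five atoms of that ring, and the methylene carbons and both substituents stand by. How high is the pass that takes C2 and O1 out of the ring?

No structure was relaxed in a solvent: each number there rests on single points at the gas-phase geometries and is set against the gas phase; energies are electronic, at B3LYP-D3(BJ)/def2-SVP, the barrier counted from the minimum at the reactant end of the path; 0.5 kcal/mol or less counts as about the same. For that loss of the bridge the calculation finds a barrier of 34.4 kcal/mol in the gas phase. Acetonitrile raises the barrier by 1.6 kcal/mol in the conductor-like model and raises it by 2.7 kcal/mol in SMD. Toluene raises the barrier by 0.9 kcal/mol in the conductor-like model and raises it by 1.9 kcal/mol in SMD. In the conductor-like model the barrier comes out 0.7 kcal/mol higher in acetonitrile than in toluene. Charges are IAO charges. As drawn, the labelled atoms are the ketone carbon C2, its oxygen O1, the bridgeheads C3 and C4 and the double-bond carbons C6 and C8: at them C3-C2 and C4-C2 break, C3-C8 and C6-C4 rise to double bonds, C2-O1 rises to a triple bond and C8-C6 drops to a single bond. At the transition state the labelled atoms bear 0.39 e less charge, signs aside, than at the reactant end of the path. In every 100 steps computed alike whose labelled atoms bear over 0.10 e less charge, signs aside, at the transition state, acetonitrile in the conductor-like model lowers the barrier in 31, raises it in 33 and leaves it about the same in 36: this step belongs to the 33 with the higher barrier; in SMD acetonitrile raises this step's barrier.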